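The question is what the exchange of a (methoxycarbonyl)methyl group for a methoxycarbonyloxy group does to the barrier and the transition state of an azide-alkyne cycloaddition. The reaction as drawn for the methoxycarbonyloxy member is `CC[N:9]=[N+:3]=[N-:4].COC(=O)OC[C:8]#[CH:1]>>CC[n:9]1[n:3][n:4][c:8](COC(=O)OC)[cH:1]1`. N9 of the azide carries the ethyl group, and N4 is its terminal nitrogen. C1 of the alkyne carries hydrogen, and C8 carries a methylene. Two bonds form, N9-C1 and N4-C8, and a triazole ring closes. C1-C8 is drawn triple in the alkyne and double in the ring. The other member uses the same azide with the alkyne `[CH:1]#[C:8]CCC(=O)OC`, which also has a methylene on C8. The change therefore touches no reacting atom and sits further off, on that methylene. There, the methoxycarbonyloxy member has the oxygen of a carbonate, whereas the (methoxycarbonyl)methyl member has a carbon of a chain that ends in an ester.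

The forecaster reasoned that the azide's filled orbital would be the main partner of the alkyne's empty orbital, and that lowering this empty level should speed the reaction. It reasoned that an oxygen on the propargylic methylene would draw electron density from the triple bond, and that a remote ester would do almost nothing. The forecaster concluded that the methoxycarbonyloxy member would have the lower barrier, and it guessed how wide the gap would be.

Turning to the two barriers, unless the sentence names something else, read every energy as electronic energy at ωB97M-V/def2-TZVP on geometries from B3LYP-D3(BJ)/def2-SVP in the gas phase and every barrier as measured from the separated molecules. The blind forecast that the methoxycarbonyloxy member would have the lower barrier holds: the barrier in electronic energy above the separated molecules at ωB97M-V/def2-TZVP//B3LYP-D3(BJ)/def2-SVP in the gas phase for the (methoxycarbonyl)methyl member, 19.4 kcal/mol, is higher than that for the methoxycarbonyloxy member, 17.0 kcal/mol. On the width of the gap, the blind forecast of 1.5 kcal/mol for the gap by which the methoxycarbonyloxy member would lie below the other, both barriers taken in electronic energy above the separated molecules at ωB97M-V/def2-TZVP//B3LYP-D3(BJ)/def2-SVP in the gas phase, came out 0.9 kcal/mol too small, which counts as a hit. Stated directly, the barrier in electronic energy above the separated molecules at ωB97M-V/def2-TZVP//B3LYP-D3(BJ)/def2-SVP in the gas phase of the methoxycarbonyloxy member lies 2.4 kcal/mol below that of the (methoxycarbonyl)methyl member.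

Next come the two transition states. The bond orders are of Wiberg's kind, in the IAO basis, at B3LYP-D3(BJ)/def2-SVP. The varied group sits on the methylene attached to C8. The bond to ask about next is N4-C8, with N9-C1 beside it. N4-C8 at the transition state of the methoxycarbonyloxy member, 2.25 Å, is longer than N9-C1, 2.14 Å. For the other member, N9-C1 at the transition state of the (methoxycarbonyl)methyl member, 2.14 Å, is shorter than N4-C8, 2.24 Å. As for the progress of these bonds, at the transition state of the methoxycarbonyloxy member, N9-C1 and N4-C8 are about equally far along. N9-C1 and N4-C8 are about equally far along at the transition state of the (methoxycarbonyl)methyl member. Across the pair, the two members are about the same in the N9-C1 distance, the N4-C8 distance, the share of its change in bond order that N9-C1 has made and the share of its change in bond order that N4-C8 has made, all at the transition state. On the position along the path, the transition state is early in both members.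

The step ends in the triazole, and the reaction energy in electronic energy between the separate, relaxed molecules of the two sides at ωB97M-V/def2-TZVP//B3LYP-D3(BJ)/def2-SVP in the gas phase for the (methoxycarbonyl)methyl member, -76.9 kcal/mol, is higher than that for the methoxycarbonyloxy member, -79.7 kcal/mol. For the same two members, the barrier in electronic energy above the separated molecules at B3LYP-D3(BJ)/def2-SVP in the gas phase for the methoxycarbonyloxy member, 11.6 kcal/mol, is lower than that for the (methoxycarbonyl)methyl member, 12.8 kcal/mol.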